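I start with what the drawing shows. The reactant is `C=CN(C)[NH:6][CH2:3][OH:8]`. C3 is a methylene carbon. It carries the hydroxyl oxygen O8, the hydrogen H3, one further hydrogen, and the nitrogen N6. N6 bears a hydrogen of its own and is bonded to a second nitrogen. That second nitrogen holds a methyl group and a vinyl group.

Now the products: `[H]/[C-:3]=[NH+:6]/N(C)C=C` and water, `[OH2:8]`. I go through the bonds one by one. C3-O8 breaks. C3-H3 breaks. O8-H3 forms. Both departing atoms leave from the same carbon, so water is lost from C3 alone. N6 keeps its hydrogen. C3 is left with one hydrogen and a formal negative charge, N6 is drawn with a formal positive charge, and C3-N6 rises to a double bond.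

At the saddle point the reacting atoms C3, H3 and O8 form a ring of three atoms.

The saddle point and the minima on both sides of it were optimised at B3LYP-D3(BJ)/def2-SVP. All other levels are single points on those structures.

What do I want to know? How high is the barrier at the level of the geometries? What does each of the other levels give for it? What does each give for the reaction energy? By how much does the barrier move against the starting level?

I fix the convention: barriers are counted from the minimum at the reactant end of the path; unless something else is named they are given in electronic energy, in the gas phase, at B3LYP-D3(BJ)/def2-SVP.

Barriers come next. The calculation gives a 62.8 kcal/mol barrier in electronic energy above the minimum at the reactant end of the path at B3LYP-D3(BJ)/def2-SVP in the gas phase. For the second level it gives a 63.0 kcal/mol barrier in electronic energy above the minimum at the reactant end of the path at B3LYP/def2-SVP//B3LYP-D3(BJ)/def2-SVP in the gas phase. Next it gives a 68.3 kcal/mol barrier in electronic energy above the minimum at the reactant end of the path at M06-2X/def2-TZVP//B3LYP-D3(BJ)/def2-SVP in the gas phase. The fourth level yields a 64.9 kcal/mol barrier in electronic energy above the minimum at the reactant end of the path at ωB97M-V/def2-TZVP//B3LYP-D3(BJ)/def2-SVP in the gas phase.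

Now the reaction energies, same order. The calculation gives a reaction energy of 41.6 kcal/mol in electronic energy between the minima at the two ends of the path at B3LYP-D3(BJ)/def2-SVP in the gas phase. Then comes a reaction energy of 42.3 kcal/mol in electronic energy between the minima at the two ends of the path at B3LYP/def2-SVP//B3LYP-D3(BJ)/def2-SVP in the gas phase. Then comes a reaction energy of 40.8 kcal/mol in electronic energy between the minima at the two ends of the path at M06-2X/def2-TZVP//B3LYP-D3(BJ)/def2-SVP in the gas phase. The fourth value is a reaction energy of 39.6 kcal/mol in electronic energy between the minima at the two ends of the path at ωB97M-V/def2-TZVP//B3LYP-D3(BJ)/def2-SVP in the gas phase.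

Finally the shifts of the barrier, same order again. By the calculation, going from B3LYP-D3(BJ)/def2-SVP to B3LYP/def2-SVP//B3LYP-D3(BJ)/def2-SVP, in electronic energy in the gas phase, moves the barrier, counted from the minimum at the reactant end of the path, by 0.2 kcal/mol, which counts as about the same. Next, going from B3LYP-D3(BJ)/def2-SVP to M06-2X/def2-TZVP//B3LYP-D3(BJ)/def2-SVP, in electronic energy in the gas phase, raises the barrier, counted from the minimum at the reactant end of the path, by 5.5 kcal/mol. And going from B3LYP-D3(BJ)/def2-SVP to ωB97M-V/def2-TZVP//B3LYP-D3(BJ)/def2-SVP, in electronic energy in the gas phase, raises the barrier, counted from the minimum at the reactant end of the path, by 2.1 kcal/mol.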